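`CO[C:5]1=[N:4][C@H:3](C2OCCO2)[CH2:8]1`

Both reactions open a four-membered ring that carries a methoxy group. The ring atoms are C3, N4, C5 and C8: C5 bears the methoxy group and is doubly bonded to N4, N4 is singly bonded to C3, and the methylene carbon C8 joins C3 back to C5. The two steps are `CO[C:5]1=[N:4][C@H:3](C2OCCO2)[CH2:8]1>>CO[C:5](/[N:4]=[CH:3]/C1OCCO1)=[CH2:8]` and `CC[C@H:3]1[CH2:8][C:5](OC)=[N:4]1>>CC/[CH:3]=[N:4]/[C:5](OC)=[CH2:8]`. In each of them C8-C3 breaks, C8-C5 rises to a double bond, N4-C3 rises to a double bond, and C5-N4 drops to a single bond. In the open chain, C3 keeps its hydrogen and its group, the methoxy group stays on C5, and C8 is a methylene end.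

The one change is the group on C3: a saturated ring with two oxygens in one member, an ethyl group in the other. The ring is attached through a carbon that bears both oxygens, and the ethyl group through a methylene carbon. Either group stands directly on a reacting atom, as C3 is one end of the bond that breaks. What does exchanging the group do to the barrier? How is charge distributed over the two ends of the breaking bond at the saddle point? Where does each step end?

Energies are given in electronic energy at ωB97M-V/def2-TZVP//B3LYP-D3(BJ)/def2-SVP in the gas phase, unless something else is named, and a barrier is counted from the reactant at its lowest located minimum. For the ring opening, from the 1,3-dioxolan-2-yl member to the ethyl member the barrier in electronic energy above the reactant at its lowest located minimum at ωB97M-V/def2-TZVP//B3LYP-D3(BJ)/def2-SVP in the gas phase goes down by 3.4 kcal/mol, from 41.4 kcal/mol to 38.0 kcal/mol.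

Attention now turns to the two saddle points. For the charges, the bond orders are of Wiberg's kind, in the IAO basis and the charges are IAO charges, at B3LYP-D3(BJ)/def2-SVP. Where along the path do the two saddle points stand? In the calculation, the transition state is central in both members. The varied group stands on C3, and the next thing to ask about is the charge on that atom. At this end of the breaking bond, the charge on C3 at the transition state of the ethyl member, 0.08 e, is more positive than that at the transition state of the 1,3-dioxolan-2-yl member, 0.04 e. The atom at the other end is C8. The two saddle points have C8 with a charge of -0.39 e at the transition state of the 1,3-dioxolan-2-yl member and C8 with a charge of -0.41 e at the transition state of the ethyl member.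

Each step ends at its open chain, and for these end points the reaction energy in electronic energy between the separate, relaxed molecules of the two sides at ωB97M-V/def2-TZVP//B3LYP-D3(BJ)/def2-SVP in the gas phase for the 1,3-dioxolan-2-yl member, 9.1 kcal/mol, is higher than that for the ethyl member, 3.9 kcal/mol. One comparison of the barriers remains: the barrier in electronic energy above the reactant at its lowest located minimum at B3LYP-D3(BJ)/def2-SVP in the gas phase for the ethyl member, 34.5 kcal/mol, is lower than that for the 1,3-dioxolan-2-yl member, 38.1 kcal/mol.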